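`[Cl:9][C:6][Cl:3].Fc1c(F)c(F)c([C:7]#[C:5]c2ccccc2)c(F)c1F`

Notes to self, groups first. C6 carries two chlorine atoms, Cl9 and Cl3, and nothing else, so it is a carbon with two bonds and no formal charge: dichlorocarbene. The partner is an alkyne with two different aryl ends. C7 bears a benzene ring with fluorine on all five remaining ring positions. C5 bears an unsubstituted phenyl ring. Neither alkyne carbon has a hydrogen on it, and no hydrogen anywhere in the drawing changes its place.

The reaction as drawn: `[Cl:9][C:6][Cl:3].Fc1c(F)c(F)c([C:7]#[C:5]c2ccccc2)c(F)c1F>>Fc1c(F)c(F)c([C:7]2=[C:5](c3ccccc3)[C@:6]2([Cl:9])[Cl:3])c(F)c1F`

Reading across the arrow, two molecules go in and one comes out, and nothing is lost. C6 starts with two bonds and ends with four, both chlorines still on it. Two bonds form, C6-C7 and C6-C5, and both start from that one carbon. C7-C5 drops from a triple to a double bond. C7 keeps its fluorinated ring and C5 keeps its phenyl ring, and neither ring changes as drawn.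

The product as drawn holds a three-membered ring with one double bond in it. That double bond carries the two aryl groups, one on each of its carbons, and the remaining ring carbon carries the two chlorines. The alkyne ends differ, but C6 ends up bonded to both C7 and C5, so the drawing allows just one constitution for the product. There is no choice of end to keep track of here, and the note to keep is the one on the energy of this single saddle point.

Each number in a solvent rests on single points at the gas-phase geometries, in electronic energy at B3LYP-D3(BJ)/def2-SVP, and is set against the gas phase; the barrier is counted from the complex of the two partners; up to 0.5 kcal/mol counts as about the same. The calculation assigns this addition a barrier of 1.9 kcal/mol in the gas phase. In acetonitrile the conductor-like model raises the barrier by 0.7 kcal/mol and SMD raises it by 0.2 kcal/mol: the second counts as about the same as in the gas phase. In toluene the conductor-like model raises the barrier by 0.4 kcal/mol and SMD lowers it by 0.3 kcal/mol: both count as about the same as in the gas phase. Acetonitrile and toluene leave the barrier about where the other does, 0.3 kcal/mol apart, both in the conductor-like model. Charges are IAO charges. The labelled atoms are the carbene carbon C6 with its chlorines Cl9 and Cl3 and the alkyne carbons C7 and C5: C6-C7 and C6-C5 form, C7-C5 drops to a double bond, and Cl9-C6 and C6-Cl3 are drawn single on both sides. At the transition state the labelled atoms bear about as much charge, signs aside, as at the reactant end of the path. Of every 100 steps computed alike whose labelled atoms bear about as much charge, signs aside, at the transition state, acetonitrile in the conductor-like model lowers the barrier in 46, leaves it about the same in 36 and raises it in 18: this step is one of the 18 with the higher barrier; in SMD acetonitrile leaves this step's barrier about the same.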